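Let us put the reaction on the board and look at it slowly: `c1(-[c:11]2[n:4][n:9][c:5](C)[n:3][n:6]2)ccc(cc1)C(=O)N[C@@H](CCC/N=C(/NO)C)C(=O)O.[C@H]12CC[C@@H](C2)[CH:8]=[CH:7]1>>C/C(=N\CCC[C@@H](C(O)=O)NC(c1ccc([C@:11]23[N:6]=[N:3][C@:5](C)([N:9]=[N:4]2)[C@H:7]2[C@H]4C[C@@H]([C@H:8]23)CC4)cc1)=O)NO`. The forecaster reasoned that the electron-poor tetrazine ring would use C11 and C5 as its two reacting ends. The forecaster pictured the C8-C7 double bond of the norbornene bridging those two carbons. The drawing shows a cycloaddition of an alkene to a tetrazine, as far as the bicycle that still holds nitrogen. The forecaster was shown the structures, the bonds that change, the method and the questions, but no number.

We can read a few things straight off the drawing. The ring of the substrate carries an aryl group on C11 and a methyl group on C5. In the reactants C8 and C7 share the double bond of the norbornene. In the product C11-C8 and C5-C7 are new single bonds, C8-C7 is a single bond, and N4-N9 and N3-N6 are double bonds.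

Now the height of the step. The forecaster expected the low-lying empty orbital of the tetrazine to make this step easy. It reasoned that norbornene has no donor groups, so the step should take some real energy. The forecaster argued that the attraction between the bound partners would be lost at the saddle point and would add to the barrier. It also expected the aryl ring to give up some conjugation as C11 pyramidalised. The para amide group should help a little, and the methyl group should slightly deactivate the ring. The forecaster concluded with one figure for the barrier.

Then the two new bonds. The forecaster judged the two ring ends to be unequal. It expected the aryl group on C11 to resist pyramidalisation and to make the approach there harder. The small methyl group on C5 should offer less resistance. It also reasoned that negative charge developing in the ring could spread toward the aryl side. The forecaster concluded that C5-C7 would be the shorter of the two and C11-C8 the longer. It expected both to be long at the saddle point, and it judged the alkene nearly symmetric, so the difference should be small.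

We turn to the calculation. The structures and energies rest on OrbMol v2 (a neural network potential). The potential approximates ωB97M-V with def2-TZVPD. A small network trained on similar steps at the potential's target DFT level corrected both geometries and energies. For the energies, the measure is gas-phase electronic energy, from the complex of both partners.

The climb comes out as a barrier of 16.4 kcal/mol. The blind forecast of 13.0 kcal/mol for the barrier was 3.4 kcal/mol too low. For the step as a whole we have a reaction energy of -20.9 kcal/mol from start to end of the path. Just one starting conformer and arrangement of the partners was followed.

Next we look inside the saddle point, and here GFN2-xTB supplied both the charges and the Wiberg bond orders. The alkene carbons show a C8-C7 bond order of 1.52 in the transition structure. Around C11 the ring has a C11-N4 bond order of 1.21 and a C11-N6 bond order of 1.26. Around C5 it has an N9-C5 bond order of 1.22 and a C5-N3 bond order of 1.25. The two nitrogen pairs show an N4-N9 bond order of 1.56 and an N3-N6 bond order of 1.51. The new bonds carry a C11-C8 bond order of 0.27 and a C5-C7 bond order of 0.30. The substrate has taken up electron density at the transition state, and the norbornene has given up electron density at the saddle point.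

For scale, the new bonds come to C11-C8 measuring 1.56 Å at the path's product end and C5-C7 measuring 1.55 Å at the end of the path. Back at the transition state, the optimised structure shows C11-C8 at 2.20 Å at the transition state. The guess of 2.28 Å for C11-C8 proved 0.08 Å too long. On the methyl-bearing side we find a C5-C7 length of 2.15 Å at the saddle point. The forecast of 2.20 Å for C5-C7 came out 0.05 Å too long.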